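Notes to self on the acyl shift in `[H]/[N:6]=[C:2](/C)[CH:8](N)[C:5](C)=O>>C[C:5](=O)[NH:6]/[C:2](C)=[CH:8]/N`. Start with what the drawing shows. In `[H]/[N:6]=[C:2](/C)[CH:8](N)[C:5](C)=O` the carbon C8 carries three things: an amino group, the acetyl carbon C5 and the imine carbon C2. C2 has a methyl group and is doubly bonded to N6, which bears a hydrogen. C5 has its own methyl group and the carbonyl oxygen. In `CC(=O)N/C(C)=C/N` the acetyl group sits on nitrogen.

Bond bookkeeping from the two drawings. N6-C5 forms. C5-C8 breaks. C2-C8 rises to a double bond. N6-C2 drops to a single bond. The atoms N6, C2, C8 and C5 make up a ring of four atoms at the transition state.

Now the guesses from the structures alone. The forecaster reasoned that the nitrogen lone pair pushes onto the carbonyl carbon, and it reasoned that the electrons of the departing carbon-carbon bond go into the new double bond. The forecaster thought the amino group on C8 would make the cleavage cheaper. The forecaster judged the acetyl carbon to be a good electrophile. It reasoned that the small ring would still cost energy, so the barrier was expected to be neither small nor prohibitive. Attack of nitrogen on a carbonyl should be the natural opening event, so the new bond to nitrogen was expected to run ahead of the cleavage. The forecaster inferred from that sequence of addition and fragmentation that the path would show two distinguishable stages over a single saddle. The forecaster pictured a product-side energy gain offset by the ring, and it reasoned that the saddle should sit midway.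

Conventions, so I can read these notes later: barriers are counted from the minimum at the reactant end of the path; unless something else is named they are given in electronic energy, in the gas phase, at B3LYP-D3(BJ)/def2-SVP. Also, the bond orders are of Wiberg's kind, in the IAO basis.

Walk the path from the reactant end. The thing to watch on the way up is the pair of distances to C5, one from N6 and one from C8. The calculation gives a point on the climb: 24% into the stretch of the path in which the bonds change, the electronic energy at B3LYP-D3(BJ)/def2-SVP in the gas phase stands at 44.3 kcal/mol above the minimum at the reactant end of the path; N6-C5 is 2.42 Å long (bond order 0.12), C5-C8 is 1.98 Å long (0.55).

Next question: how high is the top? The calculation gives a barrier of 57.0 kcal/mol in electronic energy above the minimum at the reactant end of the path at B3LYP-D3(BJ)/def2-SVP in the gas phase. A single point on the same geometry gives a barrier of 61.5 kcal/mol in electronic energy above the minimum at the reactant end of the path at ωB97M-V/def2-TZVP//B3LYP-D3(BJ)/def2-SVP in the gas phase. On the height: the blind forecast of 32.0 kcal/mol for the barrier in electronic energy above the minimum at the reactant end of the path at B3LYP-D3(BJ)/def2-SVP in the gas phase came out 25.0 kcal/mol too low.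

Where on the path does that top sit? According to the calculation, the transition state lies at 43% of the stretch of the path in which the bonds change. On the position: the blind forecast that the transition state would be central holds: judged by how far the bond changes have come, the transition state is central.

Which of the two bonds to C5 moves when? In the calculation, C5-C8 reaches half of its change at 29% of the stretch of the path in which the bonds change, and N6-C5 reaches half of its change at 56% of that stretch. On the sequence: the blind forecast that N6-C5 would change before C5-C8 along the path does not hold: along the path C5-C8 changes before N6-C5.

Past the top, look again at the same two distances, now on the product side. The calculation has this point: 75% into the stretch of the path in which the bonds change, the electronic energy at B3LYP-D3(BJ)/def2-SVP in the gas phase stands at 22.0 kcal/mol above the minimum at the reactant end of the path; N6-C5 is 1.47 Å long (bond order 0.97), C5-C8 is 2.56 Å long (0.04).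

Remaining question: does the path break up into separate episodes? On the shape of the path: the blind forecast that the path would run in two stages does not hold: along the path the bonds change in one stage.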